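`COC(=O)[N-:8]/[N+:5](C)=[N:7]/C.C[CH:4]=[CH2:1]>>COC(=O)[N:8]1[N:5](C)[N:7](C)[CH2:1][C@@H:4]1C`

`CCOC(=O)[N-:8]/[N+:5](C)=[N:7]/C.C[CH:4]=[CH2:1]>>CCOC(=O)[N:8]1[N:5](C)[N:7](C)[CH2:1][C@@H:4]1C`

Taken from left to right as drawn, each of the two reactions is a 1,3-dipolar cycloaddition of an azimine to an alkene.

The single change: the methoxycarbonyl member has a methoxycarbonyl group on N8, and the ethoxycarbonyl member has an ethoxycarbonyl group there. Left-hand side, in both members: the azimine with its chain N8, N5, N7, plus propene. N8 bears the negative formal charge, N5 bears the positive one, and N5 is double-bonded to N7. N5 and N7 each carry a methyl group. In propene, C1 is the methylene end, C4 bears the methyl group, and C1 and C4 are double-bonded. Right-hand side, in both members: one molecule, a five-membered ring of three nitrogens and two carbons, with no formal charges. Going round it: N8, N5, N7, C1, C4. New on the right: N7-C1 forms and N8-C4 forms. N7-N5 drops to a single bond, and C1-C4 drops to a single bond. Where the varied group sits: on both sides its carbonyl carbon is bonded directly to N8, an atom whose bonds change. The part that differs between the members, methyl in one and ethyl in the other, is bonded to the ester oxygen and stands further off, with the ester oxygen and the carbonyl carbon between it and N8.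

Which member has the lower, that is the more negative, reaction energy is said only for differences above 1.0 kcal/mol; structures are not part of the comparison: reactants and products are those optimised at B3LYP-D3(BJ)/def2-SVP for both levels; right-hand side less left-hand side, taken between the separate, relaxed molecules of the two sides: that is either member's reaction energy; gas phase and electronic energy are common to the four reaction energies.

For the reaction energy at B3LYP/def2-SVP the calculation returns -32.7 kcal/mol for the methoxycarbonyl member and -41.1 kcal/mol for the ethoxycarbonyl member: a difference of 8.4 kcal/mol, and the ethoxycarbonyl member lies lower.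

The methoxycarbonyl member has a reaction energy of -40.7 kcal/mol at B3LYP-D3(BJ)/def2-SVP, the ethoxycarbonyl member one of -49.3 kcal/mol: a difference of 8.6 kcal/mol, and the ethoxycarbonyl member lies lower.

On paper, the ethoxycarbonyl member's reaction forwards and the methoxycarbonyl member's backwards add up to an exchange, whose energy is the ethoxycarbonyl member's reaction energy less the methoxycarbonyl member's.

On going from B3LYP/def2-SVP to B3LYP-D3(BJ)/def2-SVP the reaction energy of the methoxycarbonyl member shifts by -8.0 kcal/mol, the one of the ethoxycarbonyl member by -8.2 kcal/mol; the difference reads -8.4 kcal/mol at B3LYP/def2-SVP and -8.6 kcal/mol at B3LYP-D3(BJ)/def2-SVP and so changes by 0.2 kcal/mol.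

In this class, where 300 pairs of 222 reactions are counted, one reaction energy shifts by 9.4 kcal/mol and a pair's difference by 0.5 kcal/mol (median sizes); in eight pairs out of ten the difference changes by 1.1 kcal/mol at most; 228 pairs can be ranked at B3LYP/def2-SVP, and at B3LYP-D3(BJ)/def2-SVP the ranking is unchanged in 213, reversed in none and lost, as too close, in 15; this pair is one of the pairs counted for the class.

For one more pair from the class, the difference at B3LYP-D3(BJ)/def2-SVP can be put equal to the one at B3LYP/def2-SVP, a rule that is off by 1.1 kcal/mol or less eight times out of ten; in 213 of the 228 ranked pairs the lower member stays the same; single reaction energies are shifted at least twice as much, 9.4 kcal/mol against 0.5 kcal/mol in the median; what is measured is the change of level, not the error of either level.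

Held against that rule, this pair's difference changes by 0.2 kcal/mol, within the rule's 1.1 kcal/mol; the ranking is the same both times: the ethoxycarbonyl member lies lower at B3LYP/def2-SVP and at B3LYP-D3(BJ)/def2-SVP.

How often such an estimate holds was counted on some computed cases of the class; for further cases it may hold less often.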